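A: Read the drawn reactant `N#[C:6][C@H:7](N)[C:2](N)=[O:1]` for its groups. C7 is a saturated carbon that bears a hydrogen, an amino group, the cyano group through C6, and the amide carbon C2. C2 carries its own amino group and the double bond to O1.

B: And the product?

A: It is `N#[C:6][O:1]/[C:2](N)=[CH:7]/N`. The cyano carbon now hangs on oxygen. C6-O1 forms and C7-C6 breaks. C7-C2 rises to a double bond, and C2-O1 drops to a single bond. The reacting atoms C6, C7, C2 and O1 make a ring of four atoms at the transition state.

B: What would one expect from the structures alone?

A: A forecaster who saw no numbers reasoned that the two amino groups would help. It thought the cyano group would leave C7 with much of the electron density of the old bond, and it mistakenly thought both amino groups would spread the positive charge left on C7, when only the one on C7 can do so by conjugation. The forecaster argued that this help should ease the shift, but it judged that a four-membered arrangement with a migrating carbon would still be costly. That reasoning gave its guessed barrier.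

B: And the sequence?

A: The forecaster pictured the cyano group as an anion-like fragment, so it expected the old bond to carbon to give way ahead of the new bond to oxygen. It expected the migrating group to be about equidistant at the top, with a central transition state. It also expected a single stage, with no plateau like an intermediate.

B: Then walk the path. Conventions please.

A: For the energies, the level is B3LYP-D3(BJ)/def2-SVP in the gas phase and the energies are given in electronic energy, unless something else is named; a barrier is counted from the minimum at the reactant end of the path. For the bonds, the bond orders are of Wiberg's kind, in the IAO basis.

B: Where do C6 and its two partners stand on the way up?

A: Look at the distance from the cyano carbon to oxygen and to C7: at 27% of the stretch of the path in which the bonds change the electronic energy at B3LYP-D3(BJ)/def2-SVP in the gas phase is 47.6 kcal/mol above the minimum at the reactant end of the path, with C6-O1 at 1.91 Å (bond order 0.19), C7-C6 at 1.71 Å (0.86).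

B: Next I would look at the same two contacts at the top of the profile.

A: There, at 66% of that stretch the energy is 79.8 kcal/mol, with C6-O1 at 1.50 Å (bond order 0.76), C7-C6 at 1.97 Å (0.44). Against the guess of about equal distances, the cyano carbon lies nearer to O1 than to C7 at that point.

B: Is that point the saddle?

A: In the calculation, the transition state comes at 66% of the stretch of the path in which the bonds change. On its position: the blind forecast that the transition state would be central does not hold: judged by how far the bond changes have come, the transition state is late.

B: How high is the climb, then?

A: The path's own level yields a barrier of 79.8 kcal/mol in electronic energy above the minimum at the reactant end of the path at B3LYP-D3(BJ)/def2-SVP in the gas phase. A single-point check on the same geometries comes out as a barrier of 81.1 kcal/mol in electronic energy above the minimum at the reactant end of the path at ωB97M-V/def2-TZVP//B3LYP-D3(BJ)/def2-SVP in the gas phase.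

B: Set that beside the blind number.

A: The blind forecast of 40.0 kcal/mol for the barrier in electronic energy above the minimum at the reactant end of the path at B3LYP-D3(BJ)/def2-SVP in the gas phase lies 39.8 kcal/mol under the calculated value.

B: Which of the two bonds moves when?

A: By the computed bond orders, C6-O1 reaches half of its change at 56% of the stretch of the path in which the bonds change, and C7-C6 reaches half of its change at 62% of that stretch. As to the sequence, the blind forecast that C7-C6 would change before C6-O1 along the path has the numbers leaning against it: they put C6-O1 ahead, though not by enough on every measure for a firm call.

B: That leaves the profile's shape.

A: Regarding the number of stages, the forecast that the path would run in one stage holds: the path runs in one stage.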